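`CS[C:10]1=[CH:1][C@H:5]2[CH:7]=[CH:4][C@:9]1(C)[O:2][C:6]2=O>>CS[c:10]1[c:9](C)[cH:4][cH:7][cH:5][cH:1]1.O=[C:6]=[O:2]`

`C[C@@:9]12[CH:4]=[CH:7][C@@H:5]([C:6](=O)[O:2]1)[CH:1]=[C:10]2C(F)(F)F>>C[c:9]1[cH:4][cH:7][cH:5][cH:1][c:10]1C(F)(F)F.O=[C:6]=[O:2]`

The two reactions drawn here belong to one class: read from left to right, each is a retro-Diels-Alder loss of carbon dioxide from the bicyclic adduct of a 2-pyrone and an alkyne.

The methylthio member and the trifluoromethyl member share one skeleton: a six-membered carbocycle of C1, C5, C7, C4, C9 and C10, with bridgeheads at C5 and C9. Three two-atom bridges join these bridgeheads: the alkene C1-C10, the alkene C7-C4 and a lactone bridge of C6 and O2. In the lactone bridge, the carbonyl carbon C6 is bonded to C5, and O2 is bonded to C9. C9 also bears a methyl group, and C5 a hydrogen. In both reactions two bonds break, C5-C6 and C9-O2, and no new bond forms between separate atoms. O2-C6 rises to a double bond, so that C6, O2 and the carbonyl oxygen make up carbon dioxide. The six ring carbons become a benzene ring, with the methyl group on C9 and the varied group on the neighbouring C10. That varied group is the one change in the drawing: a methylthio group in the methylthio member, a trifluoromethyl group in the trifluoromethyl member. C10 carries neither breaking bond. It stands next to a reacting atom, bonded directly to C9, one end of the breaking bond C9-O2.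

A gap is called only where it is larger than 1.0 kcal/mol; the geometries come from the gas phase for both media; the barriers are given in electronic energy, all of them at B3LYP-D3(BJ)/def2-SVP; the zero of both barriers is the reactant at its lowest located minimum. In the gas phase one finds a barrier of 14.0 kcal/mol for the methylthio member and of 12.5 kcal/mol for the trifluoromethyl member; the gap is 1.5 kcal/mol, and the lower barrier is the trifluoromethyl member's. In a conductor-like polarizable continuum model of toluene, the methylthio member has a barrier of 13.1 kcal/mol and the trifluoromethyl member one of 12.0 kcal/mol; the trifluoromethyl member's is the lower by 1.1 kcal/mol. Between the gas phase and the conductor-like model of toluene the two barriers move by -0.9 kcal/mol (the methylthio member) and -0.5 kcal/mol (the trifluoromethyl member); taken as the trifluoromethyl member's barrier less the methylthio member's, the gap is -1.5 kcal/mol in the gas phase and -1.1 kcal/mol in the conductor-like model of toluene, a move of 0.4 kcal/mol. Among 329 counted pairs that 247 reactions of the class form, the median size of a barrier's move is 0.5 kcal/mol, that of a gap's move 0.2 kcal/mol; 0.4 kcal/mol or less is the move of eight gaps in ten; of the 129 pairs with a called gap in the gas phase the order is the same in the conductor-like model of toluene for 115, the other way round for none and too close to call for 14; this pair is among those counted. Turning to a further pair of the class, what the gap is in the gas phase serves as the estimate in the conductor-like model of toluene, and eight of ten stay within 0.4 kcal/mol of that; the barriers themselves move at least twice as far: 0.5 kcal/mol in the median against 0.2 kcal/mol; how true the continuum model is lies outside these numbers. This pair's gap moves by 0.4 kcal/mol, within the allowance of 0.4 kcal/mol; and the order stands: the lower barrier is the trifluoromethyl member's in the gas phase and in the conductor-like model of toluene.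

How often such an estimate holds was counted on some computed cases of the class; for further cases it may hold less often.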